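A: Start with what is drawn in `CN(C)[C:1]([O:8][C@H:6](Cl)[CH:7]=[CH2:2])=[CH2:4]`. C1 bears a dimethylamino group, the oxygen O8 and the methylene end C4. C6 bears chlorine and O8, and it is joined to the vinyl group made of C7 and C2.

B: And the product?

A: `CN(C)[C:1](=[O:8])[CH2:4][CH2:2]/[CH:7]=[CH:6]\Cl`. The bond C4-C2 forms and O8-C6 breaks. C1-O8 rises to a double bond, as does C6-C7. C4-C1 drops to a single bond, and so does C7-C2. The reacting atoms make a ring of six at the transition state, in the boat shape.

B: What would one expect for the height of it, from the structures alone?

A: The forecaster reasoned that the lone pair of the amino group should push C4 toward C2 and steady positive character at C1. It thought that chlorine on C6 should ease the departure of the oxygen. The forecaster concluded that a chair would lie below a plain allyl vinyl ether, and that the boat should cost somewhat more through eclipsing.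

B: And the energy of reaction?

A: The forecaster argued that the new amide carbonyl should pay for a great deal. It expected a clearly exothermic step, and it thought that a cis vinylic chloride would give back less than an alkyl chloride.

B: Name the convention.

A: Here, what follows is electronic energy at ωB97M-V/def2-TZVP on geometries from B3LYP-D3(BJ)/def2-SVP in the gas phase wherever nothing else is named, with each barrier counted from the reactant at its lowest located minimum. For this saddle point the barrier in electronic energy above the reactant at its lowest located minimum in the gas phase, always with the saddle point and the minima on both sides as optimised at B3LYP-D3(BJ)/def2-SVP, comes to 25.7 kcal/mol at B3LYP-D3(BJ)/def2-SVP, 27.6 kcal/mol at PBE0-D3(BJ)/def2-SVP, 27.2 kcal/mol at PBE0-D3(BJ)/def2-TZVP and 31.1 kcal/mol at ωB97M-V/def2-TZVP.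

B: So, on the height: the blind forecast of 29.0 kcal/mol for the barrier in electronic energy above the reactant at its lowest located minimum at ωB97M-V/def2-TZVP//B3LYP-D3(BJ)/def2-SVP in the gas phase was 2.1 kcal/mol too low.

A: The blind forecast of -23.0 kcal/mol for the reaction energy in electronic energy between the separate, relaxed molecules of the two sides at ωB97M-V/def2-TZVP//B3LYP-D3(BJ)/def2-SVP in the gas phase was 10.3 kcal/mol too high.

B: What do the other levels do against the geometry's own?

A: On the same structures, going from B3LYP-D3(BJ)/def2-SVP to PBE0-D3(BJ)/def2-SVP//B3LYP-D3(BJ)/def2-SVP, in electronic energy in the gas phase, raises the barrier, counted from the reactant at its lowest located minimum, by 1.9 kcal/mol. With the other basis, going from B3LYP-D3(BJ)/def2-SVP to PBE0-D3(BJ)/def2-TZVP//B3LYP-D3(BJ)/def2-SVP, in electronic energy in the gas phase, raises the barrier, counted from the reactant at its lowest located minimum, by 1.4 kcal/mol.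

B: And a medium around it?

A: For acetonitrile, going from the gas phase to the SMD (solvation model based on density) continuum model of acetonitrile at B3LYP-D3(BJ)/def2-SVP, in electronic energy, moves the barrier, counted from the reactant at its lowest located minimum, by 0.0 kcal/mol, which counts as about the same. For toluene, going from the gas phase to the SMD (solvation model based on density) continuum model of toluene at B3LYP-D3(BJ)/def2-SVP, in electronic energy, moves the barrier, counted from the reactant at its lowest located minimum, by 0.3 kcal/mol, which counts as about the same.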